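Consider the rearrangement `C[N:8]1N[CH:2]1[CH:9]=[C:7]=[O:4]>>C[n:8]1[nH][cH:2][cH:9][c:7]1=[O:4]`, in which a single molecule gives a single product. How high is the barrier, and what is the reaction energy? For the convention of the answer, energies are given in electronic energy at B3LYP-D3/TZVP in the gas phase, unless something else is named, and a barrier is counted from the reactant as the data set optimised it on its own. Bond orders and charges are ours, at B3LYP-D3(BJ)/def2-SVP on the geometries of the RGD1 data set; the energies are that set's own, at B3LYP-D3/TZVP; the set assigned the saddle point to this reaction with a trained classifier, and it reports no path followed from it at a DFT level. The data set lists this step in the opposite direction: the side told here as the reactant is the one that it lists as the product, and the barrier told here is counted from the data set's own energies of the saddle point and of that side.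

The solution begins with the drawn structures. The reactant `C[N:8]1N[CH:2]1[CH:9]=[C:7]=[O:4]` holds a three-membered ring made of two nitrogen atoms and the carbon C2. One of these nitrogens, N8, bears a methyl group; the other bears a hydrogen. C2 also carries a side chain: C9, then C7, then the terminal oxygen O4, with cumulated double bonds from C9 to O4. The product `C[n:8]1[nH][cH:2][cH:9][c:7]1=[O:4]` is a five-membered ring that contains both nitrogens, C2, C9 and C7, with O4 outside the ring on C7. Setting the two pictures side by side shows what has to change. N8-C2 breaks, and N8-C7 forms. The bond between the two nitrogens is present on both sides, so the small ring opens at one edge and the chain of three carbons is taken into the larger ring. The reacting atoms N8, C2, C9 and C7 make up a ring of four atoms at the saddle point.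

The next question is how high the saddle point lies. The forecaster reasoned that the barrier would depend on how much the ring bond has to stretch before the new bond can pay anything back. It thought that the lone pair on the migrating nitrogen would aim at the central carbon of the cumulated unit, and that this carbon should take up an amine nitrogen readily. It also reasoned that the small ring would make the stretching of its carbon-nitrogen bond cheap, so a barrier of middling height was expected. The calculation gives a barrier of 42.8 kcal/mol in electronic energy at B3LYP-D3/TZVP in the gas phase (above the reactant as the data set optimised it on its own). On the height of the saddle point: the blind forecast of 22.0 kcal/mol for the barrier in electronic energy at B3LYP-D3/TZVP in the gas phase (above the reactant as the data set optimised it on its own) came out 20.8 kcal/mol too low.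

Then come the two bond lengths in the four-membered ring. The forecaster expected the breaking bond to be long but not severed, since the nitrogen would have to detach in part to reach its new partner. The forming bond was expected to be of much the same length and slightly the shorter of the two, since the forecaster thought that the nitrogen would engage the carbon readily. The geometry of the saddle point shows lengths of 1.71 Å for N8-C2 and 1.64 Å for N8-C7 at the transition state. On the breaking bond: the forecast of 2.05 Å for N8-C2 came out 0.34 Å too long. On the forming bond: the forecast of 2.00 Å for N8-C7 came out 0.36 Å too long.

The lengths say little about how much bonding is present, and bond orders answer that question; the bond orders are of Wiberg's kind, in the IAO basis and the charges are IAO charges, at B3LYP-D3(BJ)/def2-SVP on the data set's geometries. The calculation gives a bond order of 0.57 for N8-C2 at the transition state and a bond order of 0.69 for N8-C7. On the share of the change: N8-C2 has made 43% of its change in bond order, and N8-C7 has made 62% of its change in bond order. On average the two forming and breaking bonds stand at 52% of their change in bond order, and this is a central transition state. The carbon chain takes part as well, with a bond order of 1.23 for C2-C9 at the transition state, a bond order of 1.31 for C7-C9 and a bond order of 1.80 for C7-O4.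

The last question is the balance between the two sides. The reactant has a three-membered ring and a cumulated chain; the product has a five-membered conjugated ring with a carbonyl group. The calculation gives a reaction energy in electronic energy at B3LYP-D3/TZVP in the gas phase (between the molecules of the two sides, each as the data set optimised it on its own) that comes to -49.1 kcal/mol. For the way back it gives a reverse barrier in electronic energy at B3LYP-D3/TZVP in the gas phase (above the product as the data set optimised it on its own) that comes to 91.8 kcal/mol.

Answer: a barrier of 42.8 kcal/mol in electronic energy at B3LYP-D3/TZVP in the gas phase (above the reactant as the data set optimised it on its own); a reaction energy of -49.1 kcal/mol in electronic energy at B3LYP-D3/TZVP in the gas phase (between the molecules of the two sides, each as the data set optimised it on its own).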